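The first thought on seeing `N#CC[C:8]#[N+:3][S-:9].C[C:6](C)=[CH:4]CC#N>>C[C:6]1(C)[C:8](CC#N)=[N:3][S:9][C@H:4]1CC#N` is of two ends and one double bond. The step drawn here, read from left to right, is a 1,3-dipolar cycloaddition of a nitrile sulfide to an alkene. Partner A is `N#CC[C:8]#[N+:3][S-:9]`, which bears N3, C8 and S9, and partner B is `C[C:6](C)=[CH:4]CC#N`, which bears C4 and C6. C8 and S9 are the ends of partner A, and C4 and C6 are the carbons of the double bond in partner B. C8 carries a cyanomethyl group, C6 carries two methyl groups, and C4 carries one hydrogen and a second cyanomethyl group. C8-C6 and S9-C4 form between the two partners. The drawn product holds a five-membered ring.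

The forecaster reasoned that the cyanomethyl group on C8 should do little to slow the addition. The forecaster thought that the two methyl groups would enrich the alkene in electrons. The forecaster judged that the cyanomethyl group on the alkene would perturb it only weakly. The forecaster reasoned that a bond to the fully substituted C6 should raise the barrier somewhat. The forecaster inferred the height of the barrier from these points, counted from the complex of the two partners. The forecaster reasoned that sulfur would form long bonds and that S9-C4 would stay long at the transition state. The forecaster pictured C8-C6 as a stretched contact at that point as well. The forecaster argued that two new single bonds gained at the cost of one double bond and a weak dipole system should make the step strongly exergonic. The forecaster concluded that the transition state should be early.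

Now the energies: barriers are counted from the complex of the two partners; unless something else is named they are given in free energy (harmonic, 1 atm), in the gas phase, at PBE0-D3(BJ)/def2-TZVP//B3LYP-D3(BJ)/def2-SVP. A first figure for the climb is a barrier of 2.3 kcal/mol in electronic energy above the separated molecules at B3LYP-D3(BJ)/def2-SVP in the gas phase. The climb from the complex comes out as a barrier of 19.9 kcal/mol in free energy (harmonic, 1 atm) above the complex of the two partners at PBE0-D3(BJ)/def2-TZVP//B3LYP-D3(BJ)/def2-SVP in the gas phase. The blind forecast of 18.0 kcal/mol for the barrier in free energy (harmonic, 1 atm) above the complex of the two partners at PBE0-D3(BJ)/def2-TZVP//B3LYP-D3(BJ)/def2-SVP in the gas phase was 1.9 kcal/mol too low, which counts as a hit. Across the whole step the calculation assigns a -37.7 kcal/mol reaction energy in free energy (harmonic, 1 atm) between the minima at the two ends of the path at PBE0-D3(BJ)/def2-TZVP//B3LYP-D3(BJ)/def2-SVP in the gas phase.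

What does it cost to bring the two molecules into the geometry of the saddle point? The electronic distortion energy of partner A at B3LYP-D3(BJ)/def2-SVP in the gas phase, 16.5 kcal/mol, is larger than that of partner B, 10.4 kcal/mol. Set against this distortion, the calculation has an electronic interaction energy of -24.5 kcal/mol between the two distorted partners at the transition state at B3LYP-D3(BJ)/def2-SVP in the gas phase. The orbitals of the two partners offer a further view. Partner A has the HOMO of partner A at -6.3 eV at B3LYP-D3(BJ)/def2-SVP and the LUMO of partner A at -1.1 eV at B3LYP-D3(BJ)/def2-SVP. Partner B has the HOMO of partner B at -7.1 eV at B3LYP-D3(BJ)/def2-SVP and the LUMO of partner B at -0.1 eV at B3LYP-D3(BJ)/def2-SVP. The gap from the HOMO of partner B to the LUMO of partner A at B3LYP-D3(BJ)/def2-SVP, 5.9 eV, is smaller than the gap from the HOMO of partner A to the LUMO of partner B at B3LYP-D3(BJ)/def2-SVP, 6.2 eV.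

Then the geometry of the saddle point itself. The path has a single stage. The carbon-carbon contact in the optimised structure is C8-C6 at 2.26 Å at the transition state. The forecast of 2.30 Å for C8-C6 was 0.04 Å too long, which counts as a hit. The sulfur-carbon contact stands at S9-C4 at 2.76 Å. The forecast of 2.45 Å for S9-C4 was 0.31 Å too short. For scale, the path ends with C8-C6 at 1.54 Å at the product end of the path and S9-C4 at 1.85 Å.

The bond orders are of Wiberg's kind, in the IAO basis and the charges are IAO charges, at B3LYP-D3(BJ)/def2-SVP. At the sulfur end, S9 carries -0.11 e on S9 at the reactant end of the path and then 0.03 e on S9 at the transition state. Its new neighbour C4 carries -0.18 e on C4 at the reactant end of the path and then -0.14 e on C4 at the transition state. At the carbon end, C8 carries 0.12 e on C8 at the reactant end of the path and then 0.10 e on C8 at the transition state. Its new neighbour C6 carries 0.05 e on C6 at the reactant end of the path and then 0.01 e on C6 at the transition state. Over each whole molecule, the saddle point has a net charge of -0.02 e on partner A at the transition state and a net charge of 0.02 e on partner B at the transition state.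

How far have the bonds come? The optimised structure has a C8-N3 bond order of 2.16 at the transition state and a C6-C4 bond order of 1.56. The bond order of C8-C6 at the transition state, 0.29, and that of S9-C4, 0.26, are about the same. C8-C6 has made 30% of its change in bond order at the transition state, and S9-C4 has made 27% of its change in bond order. On average the two forming bonds stand at 28% of their change in bond order. The blind forecast that the transition state would be early holds: the transition state is early.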